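A benzene ring carrying a methyl ester, hydroxyl groups and a chlorine is joined to a pyridine ring through a pair of methylene groups and an amide in `c1(C(OC)=O)c(cc(O)c(c1C[CH2:1][C:6](=[O:3])[NH:2][c:5]1cccnc1)Cl)O`, molecule A. In `c1c(cc(c(O)c1[N+]([O-])=O)O)/C=[C:12](\C#N)[C:11](=[O:10])[NH:9][c:8]1c(cccc1)Cl`, molecule B, a benzene ring carrying neighbouring hydroxyl groups and a nitro group is joined to a chlorinated benzene ring through an alkene and an amide, with a nitrile on the alkene carbon C12.

The step, each time, is a rotation about the bond from carbon to nitrogen of an N-aryl amide. Both drawings place the same unit at the moving part: a carbonyl carbon, C6 or C11, is bonded to an oxygen, O3 or O10, and to a nitrogen, N2 or N9, and that nitrogen carries a hydrogen, H2 or H9, and an aromatic carbon, C5 or C8. Both energies and geometries stem from OrbMol v2, a neural network potential. The two units part at their neighbours. C6 is bonded to C1, a methylene carbon, whereas C11 is bonded to C12, an alkene carbon. On the nitrogen side, C5 belongs to the pyridine ring, and C8 belongs to a benzene ring with chlorine on the neighbouring carbon.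

Molecule A comes first. Barriers count from the first minimum, as gas-phase electronic energy. The turn passes over a barrier of 16.6 kcal/mol for molecule A. One starting conformer of each molecule was followed. The end of molecule A lies at 0.8 kcal/mol against the start, which counts as level. The side of O3 of molecule A is held by C5 before the turn and by H2 after the turn. At the saddle point C6-N2 of molecule A comes to 1.45 Å; it is 1.37 Å before the turn and 1.37 Å after the turn. The group joined through C1-C6 of molecule A turns as well, and N2-C5 of molecule A turns as well on the way.

The alkene-bearing amide follows the same sequence of points. Its turn crosses an 11.5 kcal/mol barrier for molecule B. The step of molecule B ends 2.4 kcal/mol above its start. The side of O10 of molecule B is held by C8 before the turn and by H9 after the turn. Before the turn C11-N9 of molecule B is 1.37 Å, at the saddle point 1.44 Å, after the turn 1.37 Å. C12-C11 of molecule B turns as well on the way, and N9-C8 of molecule B turns as well on the way.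

The potential stands in for ωB97M-V in def2-TZVPD. Each path keeps every bond of its drawing in place. Each molecule has one computed transition state here, and more may exist. Set side by side, both axes join a carbonyl carbon to a nitrogen bearing an aromatic ring. The barrier of molecule A is 5.1 kcal/mol higher than that of molecule B. The remote groups stand apart: an ester, a chlorine and hydroxyl groups on the benzene ring of the first drawing, and a nitrile, a nitro group and a chlorinated ring in the second. These molecules differ in more than the groups next to the axis.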